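`C[C:7](=[O:2])[O:8][C:3]1([CH3:4])CCCC1`

O8, the single-bonded oxygen of the ester, sits on C3, a carbon of a cyclopentane ring that also carries a methyl group, C4. H4 is one of the three hydrogens of that methyl group. On its other side O8 is bonded to C7, which bears a methyl group of its own and the carbonyl oxygen O2. The step as drawn is `C[C:7](=[O:2])[O:8][C:3]1([CH3:4])CCCC1>>C[C:7]([OH:2])=[O:8].C1CC[C:3](=[CH2:4])C1`. As drawn, from left to right, this step is an ester pyrolysis (syn elimination of an acid from a carboxylic or carbonic ester).

One molecule goes in, two come out, and no second reagent stands on either side. The ester is a tertiary one: C3 carries O8, C4 and two ring carbons, and has no hydrogen of its own. The ring has five carbons, all saturated, and C3 is the only one of them among the named atoms. H4-C4 breaks and H4-O2 forms, which takes a hydrogen from the methyl carbon to the carbonyl oxygen of the same molecule. C3-O8 breaks, and this parts the hydrocarbon from the acid. C4-C3 rises to a double bond. In the acid part, O8-C7 rises to a double bond and C7-O2 drops to a single bond. At the saddle point the reacting atoms H4, O2, C7, O8, C3 and C4 form a ring of six atoms. The products are acetic acid, with the former H4 now on O2, and methylenecyclopentane, whose new double bond stands outside the ring and ends in a methylene group at C4.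

The geometries come from B3LYP-D3(BJ)/def2-SVP; the barriers, electronic energies in the gas phase, count from the reactant at its lowest located minimum. +0.2 kcal/mol: by so much this step's barrier moves from B3LYP/def2-SVP, 39.9 kcal/mol, to B3LYP-D3(BJ)/def2-SVP, 40.1 kcal/mol. Among the 151 steps of its class computed alike the median move is -0.2 kcal/mol; between -1.1 kcal/mol and +0.7 kcal/mol lie eight of ten: this step lies inside that span. A small median move, -0.2 kcal/mol: what counts on a next step of this class computed alike is the allowance, 0.9 kcal/mol around the barrier at B3LYP/def2-SVP with the median added: it held in eight of ten or more of these steps. For this step the sum is 39.7 kcal/mol and the barrier at B3LYP-D3(BJ)/def2-SVP 40.1 kcal/mol: 0.4 kcal/mol apart, within the allowance; with nothing added the two barriers lie 0.2 kcal/mol apart; this step is itself among the 151 steps counted.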